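A: The forecaster saw the structures, the bonds that change, the level and the medium. It saw no number of the calculation. The step in front of it was `[H]/N=[CH:7]/[C:8](=N/[H])/[CH:1]=[C:5](/C)O>>[H]/N=[CH:7]/[C:5](C)(O)[CH:1]=[C:8]=N`.

B: What can be read off that drawing alone?

A: The carbon C7, with its imine nitrogen, is bonded to C8 on the left and to C5 on the right. C8-C7 breaks and C5-C7 forms. C8-C1 rises to a double bond and C5-C1 drops to a single bond. C5 keeps its methyl and hydroxyl groups and ends up saturated. C8 ends up doubly bonded to both C1 and its nitrogen.

B: So C7 crosses over C1 from one end of the chain to the other. How did the forecaster get from there to a barrier?

A: The forecaster reasoned that C7 would have to bridge both ends at once with poor overlap. It expected the hydroxyl and methyl groups on C5 and the imine on C8 to help only somewhat. It judged that the lost conjugation between the two imines would offset that help.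

B: And the geometry of the crossing?

A: The forecaster pictured C7 bridging C8 and C5 in a central transition state. It reasoned that C5-C7 should be slightly longer than C8-C7 because the product might lie above the reactant, but that reasoning runs Hammond's postulate backwards: an uphill step points to a later transition state, with a shorter forming bond.

B: Then the energy comes next. How high is the climb?

A: What follows is electronic energy at ωB97M-V/def2-TZVP on geometries from B3LYP-D3(BJ)/def2-SVP in the gas phase wherever nothing else is named, with each barrier counted from the minimum at the reactant end of the path. For this shift of C7 the calculation arrives at a barrier in electronic energy above the minimum at the reactant end of the path at ωB97M-V/def2-TZVP//B3LYP-D3(BJ)/def2-SVP in the gas phase that comes to 90.4 kcal/mol. The blind forecast of 42.0 kcal/mol for the barrier in electronic energy above the minimum at the reactant end of the path at ωB97M-V/def2-TZVP//B3LYP-D3(BJ)/def2-SVP in the gas phase lies 48.4 kcal/mol under the calculated value.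

B: What separates the two ends of the step?

A: The calculation has an 11.4 kcal/mol reaction energy in electronic energy between the minima at the two ends of the path at ωB97M-V/def2-TZVP//B3LYP-D3(BJ)/def2-SVP in the gas phase.

B: Now the bonds at C7, beginning with the one that breaks.

A: The optimised geometries have C8-C7 at 1.50 Å at the reactant end of the path and C8-C7 at 1.81 Å at the transition state. The forecast of 2.05 Å for C8-C7 is 0.24 Å longer than the calculated value.

B: And the one that forms?

A: Here the geometries have C5-C7 at 1.52 Å at the product end of the path and C5-C7 at 2.07 Å at the transition state. The forecast of 2.15 Å for C5-C7 is 0.08 Å longer than the calculated value and counts as a hit. C5-C7 at the transition state, 2.07 Å, is longer than C8-C7, 1.81 Å.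

B: Does anything interrupt the path between the two ends?

A: The path runs in one stage. The structure at the top of the climb has a single imaginary frequency of 807i cm-1. C5-C7 makes up 51% of the stretching of the two forming and breaking bonds in the imaginary mode, and C8-C7 makes up 49% of the stretching of the two forming and breaking bonds in the imaginary mode.

B: What do the electrons show at that point?

A: By bond order is meant the Wiberg bond order in the IAO basis, by charge the IAO charge, at B3LYP-D3(BJ)/def2-SVP. For the two bonds at C7 there is a bond order of 0.38 for C5-C7 at the transition state beside a bond order of 0.56 for C8-C7. Along the chain stand a bond order of 1.55 for C8-C1 and a bond order of 1.12 for C5-C1.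

B: And the charges on the three carbons involved?

A: The migrating carbon has 0.04 e on C7 at the reactant end of the path and -0.03 e on C7 at the transition state. The carbon it leaves has 0.16 e on C8 at the reactant end of the path and 0.21 e on C8 at the transition state. The carbon it reaches has 0.25 e on C5 at the reactant end of the path and 0.33 e on C5 at the transition state.

B: Where does that put the transition state along the way?

A: C5-C7 has made 39% of its change in bond order, and C8-C7 has made 45% of its change in bond order. The two forming and breaking bonds have made 42% of their change in bond order on average. The blind forecast that the transition state would be central holds: the transition state is central.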